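`C[C@@H:8]1[O:3][CH:9]=[C:6]1C(F)F`

Look at the groups, everyone, before anything moves. What sits where? C8 carries a methyl group and a hydrogen, C6 carries a difluoromethyl group, C9 carries a hydrogen, and O3 links C8 to C9. Here is the whole step: `C[C@@H:8]1[O:3][CH:9]=[C:6]1C(F)F>>C/[CH:8]=[C:6](\C(F)F)[CH:9]=[O:3]`. The molecule on the left has a ring of four atoms. On the right the ring is gone, and you have an open chain with C8 still holding its methyl group and C6 still holding its difluoromethyl group. The step drawn here, read from left to right, is a four-electron ring opening of a 2H-oxete.

What has to change? O3-C8 breaks, O3-C9 rises to a double bond, C6-C8 rises to a double bond, and C9-C6 drops to a single bond. So what stays open? How high is the saddle point between these two ends, and which number do you quote when someone asks for the barrier?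

Let us fix our terms: what follows is electronic energy at ωB97M-V/def2-TZVP on geometries from B3LYP-D3(BJ)/def2-SVP in the gas phase wherever nothing else is named, with each barrier counted from the reactant at its lowest located minimum. On that footing the step has a barrier of 25.2 kcal/mol in electronic energy above the reactant at its lowest located minimum at ωB97M-V/def2-TZVP//B3LYP-D3(BJ)/def2-SVP in the gas phase.

Now go through the kinds of energy. Add the zero-point energy and you reach a barrier of 23.3 kcal/mol in electronic energy with zero-point energy above the reactant at its lowest located minimum at ωB97M-V/def2-TZVP//B3LYP-D3(BJ)/def2-SVP in the gas phase. What comes next? The enthalpy of activation is the difference in enthalpy between the transition state and the reactant, the heat taken up at constant pressure in reaching the saddle point. Here the step shows a barrier of 23.4 kcal/mol in enthalpy above the reactant at its lowest located minimum at ωB97M-V/def2-TZVP//B3LYP-D3(BJ)/def2-SVP in the gas phase. Then comes free energy, with a barrier of 22.7 kcal/mol in free energy (harmonic, 1 atm) above the reactant at its lowest located minimum at ωB97M-V/def2-TZVP//B3LYP-D3(BJ)/def2-SVP in the gas phase. And the low modes? Their treatment gives you a barrier of 23.0 kcal/mol in free energy (low modes after Grimme, 1 atm) above the reactant at its lowest located minimum at ωB97M-V/def2-TZVP//B3LYP-D3(BJ)/def2-SVP in the gas phase. What about the standard state? Change it and you have a barrier of 22.7 kcal/mol in free energy (harmonic, 1 M) above the reactant at its lowest located minimum at ωB97M-V/def2-TZVP//B3LYP-D3(BJ)/def2-SVP in the gas phase. Make the same change with the other treatment of the low modes and you arrive at a barrier of 23.0 kcal/mol in free energy (low modes after Grimme, 1 M) above the reactant at its lowest located minimum at ωB97M-V/def2-TZVP//B3LYP-D3(BJ)/def2-SVP in the gas phase.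

From where do you count? There is one molecule here. Look along the path itself, and the step has a barrier of 25.2 kcal/mol in electronic energy above the minimum at the reactant end of the path at ωB97M-V/def2-TZVP//B3LYP-D3(BJ)/def2-SVP in the gas phase.

Where does the step lead? The path ends with a reaction energy in electronic energy between the minima at the two ends of the path at ωB97M-V/def2-TZVP//B3LYP-D3(BJ)/def2-SVP in the gas phase that comes to -20.5 kcal/mol. The geometry level has a reaction energy in electronic energy between the minima at the two ends of the path at B3LYP-D3(BJ)/def2-SVP in the gas phase that comes to -24.4 kcal/mol.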